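The question: along what path, and over what barrier, does the reaction `COc1ccccc1[C:9]1=[C:8](C(F)(F)F)[CH2:1][N:7]=[N:5][CH2:6]1>>COc1ccccc1[C:9]([C:8](C(F)(F)F)=[CH2:1])=[CH2:6].[N:7]#[N:5]` run?

C9 carries the ortho-methoxyphenyl group and C8 carries the trifluoromethyl group, and a ring double bond joins these two atoms. The methylene C6 is bonded to C9, and the methylene C1 is bonded to C8. N5 and N7 are joined by a double bond and link the two methylene ends. The bonds that break are C1-N7 and C6-N5. C1-C8 and C9-C6 rise to double bonds, C8-C9 drops to a single bond, and N5-N7 rises to a triple bond.

As drawn, from left to right, this step is a retro-Diels-Alder loss of dinitrogen from a 3,6-dihydropyridazine to a diene.

The forecaster expected six electrons to move in a closed loop, and it concluded that the path would run in a single stage. The large driving force should pull the transition state toward the reactant. The forecaster judged that the carbon-nitrogen bonds would still have to stretch appreciably before the nitrogen-nitrogen bond could tighten, so it concluded that the transition state would be central. The forecaster mistakenly reasoned that stretching C6-N5 would build allylic character at C9 that the aryl ring could spread out; C9 is in fact the middle carbon of that allyl unit, so any radical or charge would build at C6 and C8 and would not spread into the aryl ring. It expected no such help from the trifluoromethyl group at C8. It concluded that C6-N5 would change before C1-N7. The forecaster argued that rings of this kind should lose nitrogen with ease and that the conjugation gained in the diene should help.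

For the numbers that follow, energies are given in electronic energy at B3LYP-D3(BJ)/def2-SVP in the gas phase, unless something else is named, and a barrier is counted from the minimum at the reactant end of the path, and bond orders are Wiberg bond orders in the IAO basis. As for the shape of the profile, the blind forecast that the path would run in one stage holds: the path has a single stage.

The bonds to watch are C1-N7 and C6-N5. 25% into the stretch of the path in which the bonds change, the electronic energy at B3LYP-D3(BJ)/def2-SVP in the gas phase stands at 10.6 kcal/mol above the minimum at the reactant end of the path; C1-N7 is 1.82 Å long (bond order 0.62), C6-N5 is 1.78 Å long (0.64).

Where does the transition state lie? The transition state lies at 30% of the stretch of the path in which the bonds change. The blind forecast that the transition state would be central holds: judged by how far the bond changes have come, the transition state is central.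

How high is the climb? It comes out as a 10.9 kcal/mol barrier in electronic energy above the minimum at the reactant end of the path at B3LYP-D3(BJ)/def2-SVP in the gas phase, beside a 13.2 kcal/mol barrier in electronic energy above the minimum at the reactant end of the path at ωB97M-V/def2-TZVP//B3LYP-D3(BJ)/def2-SVP in the gas phase. On the height of the barrier, the blind forecast of 28.0 kcal/mol for the barrier in electronic energy above the minimum at the reactant end of the path at B3LYP-D3(BJ)/def2-SVP in the gas phase was 17.1 kcal/mol too high.

Do the two breaking bonds change one after the other? The blind forecast that C6-N5 would change before C1-N7 along the path does not hold: along the path C1-N7 and C6-N5 change together. In the calculation, at the transition state, C1-N7 and C6-N5 are about equally far along. Along the path, C1-N7 reaches half of its change at 35% of the stretch of the path in which the bonds change, and C6-N5 reaches half of its change at 36% of that stretch.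

The same two bonds, C1-N7 and C6-N5, are the ones to read once more. 74% into the stretch of the path in which the bonds change, the electronic energy at B3LYP-D3(BJ)/def2-SVP in the gas phase stands at 8.5 kcal/mol below the minimum at the reactant end of the path; C1-N7 is 2.29 Å long (bond order 0.12), C6-N5 is 2.27 Å long (0.12).

At 74% of that stretch the path is not yet at its end: the energy there lies 22.8 kcal/mol above the minimum at the product end of the path. The calculation gives a reaction energy in electronic energy between the minima at the two ends of the path at B3LYP-D3(BJ)/def2-SVP in the gas phase that comes to -31.3 kcal/mol. On the same geometries the more reliable ωB97M-V/def2-TZVP gives this step a reaction energy of -36.3 kcal/mol.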